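Notes on this step, for me, later. Start at the reactant end of the path, before any bond has started to change. The reaction as drawn is `C[C:1](=[CH:9]/[CH:4]=[CH2:11])/[CH:7]=[CH:10]\[CH3:6]>>C[C:1](/[CH:9]=[CH:4]\[CH3:11])=[CH:7]/[CH:10]=[CH2:6]`. The step drawn here, read from left to right, is a [1,7]-sigmatropic hydrogen shift.

Walk along the reactant. C11 is a methylene end, double-bonded to C4. C4 is single-bonded to C9, and C9 is double-bonded to C1. C1 is single-bonded to C7, C7 is double-bonded to C10, and C10 is single-bonded to C6. The chain has seven carbons, in the order C11, C4, C9, C1, C7, C10, C6, with three double bonds alternating with single bonds. C6 is a methyl end, and H6 is one of its three hydrogens.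

Now the groups. C1 is the middle atom of the chain, with three chain carbons on each side: C7, C10 and C6 on one, C9, C4 and C11 on the other. C1 carries a methyl group, the one branch in the molecule, and none of the bonds of that branch changes in this step. C4, C9, C7 and C10 each carry one hydrogen. C4 stands next to the receiving end C11, and C10 stands next to the giving end C6.

The product reads the same way from the opposite end. C6 is now the methylene end, double-bonded to C10. C10 is single-bonded to C7, C7 is double-bonded to C1, C1 is single-bonded to C9, C9 is double-bonded to C4, and C4 is single-bonded to C11. C11 is now the methyl end, and it carries the former H6. Take the labels away and the two ends of the step are the same molecule, with the same plain structure.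

So the bond list is short to state. H6-C11 forms and H6-C6 breaks. Those are the one bond made and the one bond lost. The six bonds of the carbon chain all change their order: C6-C10, C7-C1 and C9-C4 each rise to a double bond, while C10-C7, C1-C9 and C4-C11 each drop to a single bond.

Counted from the minimum at the reactant end of the path, the energies are electronic, at B3LYP-D3(BJ)/def2-SVP in the gas phase; how far a bond has come is measured by the share made of its change in Wiberg bond order from end to end of the path. 17.6 kcal/mol up to the saddle point, 0.0 kcal/mol from end to end of the path. At the saddle point H6-C11 measures 1.38 Å (bond order 0.45) and H6-C6 measures 1.37 Å (bond order 0.46). There the two forming and breaking bonds have come 50% of their way on the mean; in its class, 67 steps computed alike, the median is 49% and eight of ten lie between 46% and 51%: this step lies at the upper edge of that span. Up to a reaction energy of -3.7 kcal/mol, their median, these steps make up the more downhill half, with saddle points at a median of 48%; the other half at 50%: in this class the bonds have come less far at the saddle points of the more downhill steps; this step is of the less downhill half. Its class beside two others computed alike, in the order of their median reaction energies; each gives that median and the median of how far the bonds have come at the saddle points: a retro-Diels-Alder loss of dinitrogen from a 3,6-dihydropyridazine to a diene, 274 steps: -31.5 kcal/mol, 38%; a 1,3-dipolar cycloaddition of a sulfine (a thiocarbonyl oxide) to an alkene, 299 steps: -30.6 kcal/mol, 37%; this step's class, 67 steps: -3.7 kcal/mol, 49%. B3LYP-D3(BJ)/def2-SVP puts this step's barrier too low: on the same geometries ωB97M-V/def2-TZVP gives 24.9 kcal/mol. At ωB97M-V/def2-TZVP the median reaction energy for the 1,3-dipolar cycloaddition of a sulfine to an alkene would be about -27 kcal/mol in place of -30.6 kcal/mol.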